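`C[C:3]1=[CH:9][CH2:2][N:1]=[N:7][CH2:8]1`

Start with C2-N1 and C8-N7, the two bonds that have to break in this reaction, and then look for the bonds that change their order: `C[C:3]1=[CH:9][CH2:2][N:1]=[N:7][CH2:8]1>>C[C:3]([CH:9]=[CH2:2])=[CH2:8].[N:1]#[N:7]`. The step drawn here, read from left to right, is a retro-Diels-Alder loss of dinitrogen from a 3,6-dihydropyridazine to a diene.

What are you looking at on the left? It is a six-membered ring of four carbons and two nitrogens. Walk around it and you meet C3, C9, C2, N1, N7 and C8, and C8 is joined to C3 again. Where are the double bonds? There are two of them: C9-C3 between carbons, and N7-N1 between the nitrogens. What sits at the reacting atoms? C3 carries a methyl group and no hydrogen, and that methyl group is the ring's one substituent. C9 bears one hydrogen. C2 and C8 are methylene carbons with two hydrogens each, C2 bonded to N1 and C8 bonded to N7. The two nitrogens bear no hydrogen. So C2 has C9 as its carbon neighbour, with its hydrogen, and C8 has C3, with its methyl group.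

Does any new connection appear between atoms that stand apart in the reactant? None does. Once C2-N1 and C8-N7 are broken, the ring is open and the nitrogens leave as dinitrogen, with N7-N1 rising to a triple bond. What remains is an open chain of four carbons, C2, C9, C3 and C8. Here C2-C9 rises to a double bond, C3-C8 rises to a double bond, and C9-C3 drops to a single bond. C2 and C8 are now the methylene ends of the diene, and C3 still bears the methyl group.

Electronic energies in the gas phase, barriers from the reactant at its lowest located minimum; both levels on geometries from B3LYP-D3(BJ)/def2-SVP. This step's barrier reads 12.8 kcal/mol at M06-2X/def2-TZVP and 13.9 kcal/mol at ωB97M-V/def2-TZVP, a move by +1.1 kcal/mol. Eight of ten of the 326 steps of its class computed alike show a move between +0.9 kcal/mol and +1.5 kcal/mol, with a median of +1.1 kcal/mol: this step lies inside that span. Add the class's median to a barrier at M06-2X/def2-TZVP: in eight of ten or more of these steps the sum lay within 0.4 kcal/mol of the barrier at ωB97M-V/def2-TZVP; on a next step of the class allow for as much. Tried on this step: 13.9 kcal/mol expected, 13.9 kcal/mol found at ωB97M-V/def2-TZVP: off by 0.0 kcal/mol, inside the allowance.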